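`C/[N+:6]([CH2-:5])=[CH:7]/C#N.CC(=O)[C:8](C)=[CH2:1]`

I start with the bonds. C7-C8 forms. C5-C1 forms. Those are the two new bonds, and nothing as drawn has to break outright. I write the partners down so that I know who carries what. The first is `C/[N+:6]([CH2-:5])=[CH:7]/C#N`. The second is `CC(=O)[C:8](C)=[CH2:1]`. The target is `CC(=O)[C@:8]1(C)[C@@H:7](C#N)[N:6](C)[CH2:5][CH2:1]1`.

Now I read the atoms. C5 is the methylene end of the first partner, and it carries the formal negative charge. N6 sits in the middle, bears a methyl group and carries the formal positive charge. C7 is on the other side of N6 and holds the cyano group. In the second partner, C1 is the unsubstituted methylene end of the alkene. C8 is the other alkene carbon, and it holds both a methyl group and the acetyl group. I count the ring in the product: C1, C5, N6, C7, C8. Five atoms, so a five-membered ring closes. I also note that C8-C1 and N6-C7 each drop to a single bond.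

The arrangement I am following is the endo one, with the enone s-cis. I take that as given and move on.

My questions, stated plainly. Where on the path does the transition state lie? How high is it? Do the two new bonds change as a pair, or one after the other? And where do the atoms stand near the product end?

I need conventions before any value. On the bookkeeping of bonds, the bond orders are of Wiberg's kind, in the IAO basis and the charges are IAO charges. On energies, unless something else is named, an energy here is an electronic energy at B3LYP-D3(BJ)/def2-SVP in the gas phase, and a barrier is counted from the complex of the two partners.

I begin at the reactant end and look at the two carbon-carbon gaps. In the calculation, at 2% of the stretch of the path in which the bonds change the electronic energy at B3LYP-D3(BJ)/def2-SVP in the gas phase is 1.1 kcal/mol above the complex of the two partners, with C7-C8 at 3.05 Å (bond order 0.04), C5-C1 at 2.59 Å (0.13).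

Next I want the saddle point itself. Along this route, the transition state comes at 21% of the stretch of the path in which the bonds change. As to its character, judged by how far the bond changes have come, the transition state is early.

Now the height. The climb comes out as a 2.6 kcal/mol barrier in electronic energy above the complex of the two partners at B3LYP-D3(BJ)/def2-SVP in the gas phase. On the same geometries a second treatment yields a 5.4 kcal/mol barrier in electronic energy above the complex of the two partners at ωB97M-V/def2-TZVP//B3LYP-D3(BJ)/def2-SVP in the gas phase.

Then the question of the pair. I check each new bond for the place where its change is at the midpoint. For the methylene-to-methylene contact, C5-C1 reaches half of its change at 29% of the stretch of the path in which the bonds change. For the contact between the two substituted carbons, C7-C8 reaches half of its change at 71% of that stretch. The computed sequence is clear: along the path C7-C8 lags behind C5-C1.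

That raises one more question. Is there a resting place between the two closures? The computed profile settles it: the path runs in two stages through a single transition state, with no minimum between them.

What remains is the product end. I look at the same two distances again, and at the energy beside them. Close to the finished ring, at 97% of the stretch of the path in which the bonds change the electronic energy at B3LYP-D3(BJ)/def2-SVP in the gas phase is 26.8 kcal/mol below the complex of the two partners, with C7-C8 at 1.76 Å (bond order 0.78), C5-C1 at 1.55 Å (0.98).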